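Which bonds have to be made and broken, and between which named atoms, in `[H]/N=C(\C#N)[O:1][CH2:9][CH3:7]>>[H]/N=C(\C#N)[O+:1]=[CH-:9].[CH4:7]`?

The steps classed with this one are steps that start from one molecule, taken from two public data sets and computed anew; they share one pattern of bonds with it: a carbon-hydrogen bond forms, a carbon-carbon bond breaks, a carbon-hydrogen bond breaks and a carbon-oxygen single bond becomes a double bond. For the class it counts which bonds change and which of them share an atom, nothing else in the molecule; no member has more than 10 non-hydrogen atoms.

What is the reactant? It is one molecule, in which a single carbon bears a cyano group, a double bond to a nitrogen that carries one hydrogen, and O1. O1 in turn bears an ethyl group.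

Which atoms of that ethyl group react? Both of its carbons do. C9 is the carbon bound to O1, and it holds H9, a second hydrogen and C7. C7 is the methyl carbon, with three hydrogens of its own.

What becomes of H9 and C7? C9-H9 breaks and C7-H9 forms. C7-C9 breaks in the same step. C7, with the former H9 and its own three hydrogens, is the carbon of the methane molecule `C`.

What is new in the other product? C9-O1 rises to a double bond. In `[H]/N=C(\C#N)[O+:1]=[CH-:9]`, C9 bears one hydrogen and a formal negative charge, and O1 bears a formal positive charge.

What shape do the reacting atoms take at the saddle point? C7, C9 and H9 form a three-membered ring there, and O1 lies outside it.

Both barriers count from the minimum at the reactant end of the path, at B3LYP-D3(BJ)/def2-SVP in the gas phase, with geometries and harmonic frequencies of that level; in this class one molecule passes through the saddle point. To the electronic barrier is added the change in zero-point energy, the energy that a molecule's vibrations keep even at absolute zero. This step's barrier goes from 93.3 kcal/mol in electronic energy to 87.8 kcal/mol with zero-point energy: by -5.5 kcal/mol. 199 of this class's steps give a median correction of -4.3 kcal/mol; their middle four fifths span -5.3 kcal/mol to -3.2 kcal/mol; the step told here lies under that range. With only the electronic barrier of a further step in hand: take off 4.3 kcal/mol, keep 1.1 kcal/mol as margin; at least four of five counted steps lay inside. Tried on this step: 93.3 kcal/mol with 4.3 kcal/mol taken off comes to 89.0 kcal/mol; the calculation gives 87.8 kcal/mol: 1.2 kcal/mol off, outside the margin.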